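`CC(=O)[CH:1]=[N+:2]=[N-:7].COC[C:6]#[N:8]>>COC[C:6]1=[N:8][N:7]=[N:2][C@@H:1]1C(C)=O`

`[CH2:1]=[N+:2]=[N-:7].COC[C:6]#[N:8]>>COC[C:6]1=[N:8][N:7]=[N:2][CH2:1]1`

Taken from left to right as drawn, each of the two reactions is a 1,3-dipolar cycloaddition of a diazo compound to a cyano group.

The partner on the left is the same in both reactions: methoxyacetonitrile, with the methoxymethyl chain on the cyano carbon C6 and the cyano nitrogen labelled N8. Each reaction also starts from a diazo group, with C1, N2 and N7 in a row, a formal plus charge on N2 and a formal minus charge on N7. In the acetyl member the diazo compound is diazoacetone; in the hydrogen member it is diazomethane. The right-hand side of each reaction is one molecule, a five-membered ring of two carbons and three nitrogens, with no formal charges. Read round the ring, the atoms are C1, N2, N7, N8 and C6. Two new bonds appear on the right-hand side: C1-C6 forms and N7-N8 forms. C1-N2 drops to a single bond. C6-N8, a triple bond on the left, is a double bond on the right. The one group changed sits on C1, itself an atom whose bonds change. In the acetyl member C1 carries an acetyl group and a hydrogen, on the left-hand side and on the right-hand side; in the hydrogen member a second hydrogen stands in the acetyl group's place on C1, on each side.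

Lower means more negative or less positive, and a lower member is named only where the two differ by more than 1.0 kcal/mol; right-hand side less left-hand side, taken between the separate, relaxed molecules of the two sides: that is either member's reaction energy; reactants and products keep the structures optimised at B3LYP-D3(BJ)/def2-SVP, at whichever level their energy is computed; gas phase and electronic energy are common to the four reaction energies.

At B3LYP-D3(BJ)/def2-SVP the acetyl member shows a reaction energy of -6.2 kcal/mol, the hydrogen member one of -13.8 kcal/mol: a difference of 7.6 kcal/mol, and the hydrogen member lies lower.

The acetyl member has a reaction energy of -0.7 kcal/mol at B3LYP-D3(BJ)/def2-TZVP, the hydrogen member one of -10.2 kcal/mol, so that the hydrogen member lies 9.5 kcal/mol lower.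

On paper, the hydrogen member's reaction forwards and the acetyl member's backwards add up to an exchange, whose energy is the hydrogen member's reaction energy less the acetyl member's.

The shifts from B3LYP-D3(BJ)/def2-SVP to B3LYP-D3(BJ)/def2-TZVP are +5.5 kcal/mol (the acetyl member) and +3.6 kcal/mol (the hydrogen member): the difference goes from -7.6 kcal/mol to -9.5 kcal/mol, a change of 1.9 kcal/mol.

For this class the count runs over 50 pairs, which draw on 40 reactions: 0.5 kcal/mol is the median size of a difference's change, 4.5 kcal/mol that of a reaction energy's shift; in eight pairs out of ten the change is 1.8 kcal/mol or less; of 41 pairs with a lower member at B3LYP-D3(BJ)/def2-SVP, that member is still the lower at B3LYP-D3(BJ)/def2-TZVP in 38, the other one in none, and the call is too close in 3; this pair is one of the pairs counted for the class.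

Given a further pair from this class, take the difference as it stands at B3LYP-D3(BJ)/def2-SVP and use that value at B3LYP-D3(BJ)/def2-TZVP: eight pairs out of ten stay within 1.8 kcal/mol; the lower member stays the lower in 38 of 41 pairs that can be ranked; for a single reaction energy the median shift is 4.5 kcal/mol: at least twice a difference's 0.5 kcal/mol; whether either level is right in itself, these counts do not say.

This pair's own difference changes by 1.9 kcal/mol between the two settings, outside the rule's 1.8 kcal/mol; the ranking is the same both times: the hydrogen member lies lower at B3LYP-D3(BJ)/def2-SVP and at B3LYP-D3(BJ)/def2-TZVP.

How often such an estimate holds was counted on some computed cases of the class; for further cases it may hold less often.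

B3LYP-D3(BJ)/def2-TZVP puts the reaction energies too high: on the same geometries ωB97M-V/def2-TZVP gives -9.4 kcal/mol for the acetyl member and -17.0 kcal/mol for the hydrogen member.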